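Start with the atoms that must meet, as they are drawn in `C[C:1](/[CH:9]=[C:7](/C(F)F)[CH:2]=[CH2:3])=[C:6]=O`. C6 is the central carbon of a ketene: it carries the oxygen by a double bond and is double-bonded to C1. Next to it, C1 bears a methyl group and is joined by a single bond to C9. C9 carries one hydrogen and is double-bonded to C7. C7 bears a difluoromethyl group and is joined by a single bond to C2. C2 carries one hydrogen and is double-bonded to C3, a methylene end with no other substituent. Read along the chain, the atoms run C6, C1, C9, C7, C2, C3, with C6 and C3 at its two ends.

The whole change as drawn is `C[C:1](/[CH:9]=[C:7](/C(F)F)[CH:2]=[CH2:3])=[C:6]=O>>C[C:1]1=[CH:9][C:7](C(F)F)=[CH:2][CH2:3][C:6]1=O`. The new bond is C6-C3. The ring of `C[C:1]1=[CH:9][C:7](C(F)F)=[CH:2][CH2:3][C:6]1=O` has six members, all of them carbon. In that structure the oxygen is still on C6, C1 still bears the methyl group, C7 still bears the difluoromethyl group, and C3 is a ring methylene. In the drawing, C1-C9 rises to a double bond and C7-C2 rises to a double bond. C6-C1 drops to a single bond, C9-C7 drops to a single bond, and C2-C3 drops to a single bond.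

As drawn, from left to right, this step is a six-electron ring closure of a dienylketene to a cyclohexa-2,4-dienone.

Unless something else is named, an energy here is an electronic energy at B3LYP-D3(BJ)/def2-SVP in the gas phase, and a barrier is counted from the minimum at the reactant end of the path. Bond orders are Wiberg bond orders in the IAO basis and charges are IAO charges.

The bond to look at along the path is C6-C3. 23% into the stretch of the path in which the bonds change, the electronic energy at B3LYP-D3(BJ)/def2-SVP in the gas phase stands at 5.3 kcal/mol above the minimum at the reactant end of the path; C6-C3 is 2.40 Å long (bond order 0.14).

Where does the transition state on the way to joining C6 to C3 lie? The transition state lies at 38% of the stretch of the path in which the bonds change.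

How high is the barrier to joining C6 to C3? The climb comes out as a 6.3 kcal/mol barrier in electronic energy above the minimum at the reactant end of the path at B3LYP-D3(BJ)/def2-SVP in the gas phase. Beside it stands a 9.6 kcal/mol barrier in electronic energy above the minimum at the reactant end of the path at ωB97M-V/def2-TZVP//B3LYP-D3(BJ)/def2-SVP in the gas phase.

How far has the bond change around C6 and C3 come at the transition state? Judged by how far the bond change has come at the transition state, 25% (under 40% early, over 60% late), the transition state is early; the per cent of the stretch says where it lies on the way, which is another measure. The path has a single stage.

Where on the path does C6-C3 reach the midpoint of its change? C6-C3 is half changed at 55% of the stretch of the path in which the bonds change.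

How long is C6-C3 further along, and what is its bond order there? 75% into the stretch of the path in which the bonds change, the electronic energy at B3LYP-D3(BJ)/def2-SVP in the gas phase stands at 9.0 kcal/mol below the minimum at the reactant end of the path; C6-C3 is 1.85 Å long (bond order 0.76). The point at 75% of that stretch is not the path's end: its energy stands 24.9 kcal/mol above the minimum at the product end of the path. The step has a reaction energy of -33.9 kcal/mol in electronic energy between the minima at the two ends of the path at B3LYP-D3(BJ)/def2-SVP in the gas phase.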